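Look with me at the structures as drawn, before any energy comes in. The step is `C1CC12[CH:6]=[CH:1][CH:9]=[CH:4]2.Fc1cccc([CH:8]=[O:3])c1>>Fc1cccc([C@H:8]2[C@H:6]3C4(CC4)[C@H:4]([CH:9]=[CH:1]3)[O:3]2)c1`. What sits on the reacting atoms? C8 is the aldehyde carbon: it carries one hydrogen and the benzene ring, with the fluorine meta to C8 on that ring, and it is double-bonded to O3. O3 has no other neighbour. C6 and C4 are the two ends of the diene in the five-membered ring, each carrying one hydrogen. Next to both stands the spiro carbon, which also belongs to a ring of three carbons.

As drawn, from left to right, this step is a hetero-Diels-Alder reaction of a diene with a heterodienophile. Which bonds must change? C6-C8 forms, and C4-O3 forms. C8-O3 drops to a single bond, C6-C1 drops to a single bond, C9-C4 drops to a single bond, and C1-C9 rises to a double bond. At the saddle point the reacting atoms form a ring of six atoms, and the shape is exo. The saddle point and the minima on both sides were optimised at B3LYP-D3(BJ)/def2-SVP, and every other level here is a single point on those geometries.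

So what is open? How high is the barrier at each level, what is the reaction energy at each, and how far do these numbers differ from one level to the next? The setting, unless another is named: electronic energy, B3LYP-D3(BJ)/def2-SVP, the gas phase, with a barrier measured from the separated molecules. For this step the calculation gives a barrier of 20.6 kcal/mol at B3LYP-D3(BJ)/def2-SVP in the gas phase, in electronic energy, above the separated molecules. For the two sides of the step, it has a -2.4 kcal/mol reaction energy at B3LYP-D3(BJ)/def2-SVP in the gas phase, in electronic energy, between the separate, relaxed molecules of the two sides.

Where do you go from there? Begin with the level whose name opens like that of the geometry's own. Here the step has a barrier of 29.6 kcal/mol at B3LYP/6-31G(d)//B3LYP-D3(BJ)/def2-SVP in the gas phase, in electronic energy, above the separated molecules. Its two sides stand at a 6.6 kcal/mol reaction energy at B3LYP/6-31G(d)//B3LYP-D3(BJ)/def2-SVP in the gas phase, in electronic energy, between the separate, relaxed molecules of the two sides. And the shift? From B3LYP-D3(BJ)/def2-SVP to B3LYP/6-31G(d)//B3LYP-D3(BJ)/def2-SVP the barrier, counted from the separated molecules, rises by 9.0 kcal/mol; both barriers are in electronic energy in the gas phase.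

Now take the level that keeps the basis set of the geometry's own level and carries another functional. This time the step has a barrier of 17.0 kcal/mol at PBE0-D3(BJ)/def2-SVP//B3LYP-D3(BJ)/def2-SVP in the gas phase, in electronic energy, above the separated molecules. For its two sides you read a -11.4 kcal/mol reaction energy at PBE0-D3(BJ)/def2-SVP//B3LYP-D3(BJ)/def2-SVP in the gas phase, in electronic energy, between the separate, relaxed molecules of the two sides. Which way is the shift this time? From B3LYP-D3(BJ)/def2-SVP to PBE0-D3(BJ)/def2-SVP//B3LYP-D3(BJ)/def2-SVP the barrier, counted from the separated molecules, falls by 3.6 kcal/mol; both barriers are in electronic energy in the gas phase.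

Three levels remain, and all three share a second basis set. Take them one at a time. The next one assigns the step a barrier of 24.9 kcal/mol at M06-2X/def2-TZVP//B3LYP-D3(BJ)/def2-SVP in the gas phase, in electronic energy, above the separated molecules. Its two sides stand at a -3.8 kcal/mol reaction energy at M06-2X/def2-TZVP//B3LYP-D3(BJ)/def2-SVP in the gas phase, in electronic energy, between the separate, relaxed molecules of the two sides. What is the shift? From B3LYP-D3(BJ)/def2-SVP to M06-2X/def2-TZVP//B3LYP-D3(BJ)/def2-SVP the barrier, counted from the separated molecules, rises by 4.3 kcal/mol; both barriers are in electronic energy in the gas phase.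

On to the second of the three. You find a barrier of 25.9 kcal/mol at ωB97X-D/def2-TZVP//B3LYP-D3(BJ)/def2-SVP in the gas phase, in electronic energy, above the separated molecules. The two sides come with a -3.1 kcal/mol reaction energy at ωB97X-D/def2-TZVP//B3LYP-D3(BJ)/def2-SVP in the gas phase, in electronic energy, between the separate, relaxed molecules of the two sides. And here? From B3LYP-D3(BJ)/def2-SVP to ωB97X-D/def2-TZVP//B3LYP-D3(BJ)/def2-SVP the barrier, counted from the separated molecules, rises by 5.3 kcal/mol; both barriers are in electronic energy in the gas phase.

That leaves one level. Its calculation has a barrier of 23.3 kcal/mol at ωB97M-V/def2-TZVP//B3LYP-D3(BJ)/def2-SVP in the gas phase, in electronic energy, above the separated molecules. For the two sides it has a -6.3 kcal/mol reaction energy at ωB97M-V/def2-TZVP//B3LYP-D3(BJ)/def2-SVP in the gas phase, in electronic energy, between the separate, relaxed molecules of the two sides. And the last shift? From B3LYP-D3(BJ)/def2-SVP to ωB97M-V/def2-TZVP//B3LYP-D3(BJ)/def2-SVP the barrier, counted from the separated molecules, rises by 2.7 kcal/mol; both barriers are in electronic energy in the gas phase.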